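Here is our molecule on the board: `c1(C(F)(F)F)ccc(Oc2cc([c:3]([NH:8][C:2]([c:1]3c4n(n[c:7]3O)cccc4)=[O:5])[cH:6]c2C)C(C)C)cc1`. We begin at the trifluoromethyl group, cross its benzene ring to the opposite carbon, and pass through an ether oxygen onto a second benzene ring. That ring carries a methyl group on the carbon beside the ether carbon. Going around the other way, we meet a ring carbon bearing hydrogen, then a carbon with an isopropyl group, then C3. C3 holds N8, and its other ring neighbour is C6, which bears hydrogen and sits next to the methyl carbon. N8 carries H8 and joins C2, the carbonyl carbon with O5. Beyond C2 lies C1, a member of a five-membered ring with two adjacent nitrogens, fused to a six-membered ring. C7, beside C1, bears a hydroxyl group.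

The step is a turn around the bond from carbon to nitrogen in an N-aryl amide. We hold the carbonyl and the fused rings still on the board and let C3 and H8 swing about C2-N8. The source of both energies and geometries is OrbMol v2, a neural network potential. The drawing leaves several things open, and we write them down. Which group sits beside O5 at each end? How far does C2-N8 stretch as it turns? Does N8 stay flat or fold? Does C2-C1 answer the turn? Does the aryl ring sit still about C3-N8? What does the passage cost?

We take the ends first. H8 and C3 trade places: H8 is on the side of O5 in the starting form, C3 in the final form. The torsion O5-C2-N8-H8 is about 0° in the starting form, 70° at the top of the barrier and about -170° in the final form. At the top of the barrier the torsion angle O5-C2-N8-C3 comes to -58°; it is about -155° in the starting form and about -5° in the final form. At the top of the barrier both groups on N8 lean toward O5, one on each face of the carbonyl plane. Just one of the two ways over the top was computed.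

Now we go to the axis and the atom at its end. C2-N8 runs from 1.37 Å through 1.44 Å at the top of the barrier to 1.36 Å. In the starting form the angle sum at N8 is 355°, at the top of the barrier about 335°, in the final form 358°. The potential stands in for ωB97M-V/def2-TZVPD. We step across the carbonyl carbon toward the fused rings. In the starting form C2-C1 is 1.45 Å, at the top of the barrier 1.42 Å, in the final form 1.45 Å. At the top of the barrier the twist about C2-C1 (zero when flat) comes to about 5°; it is about 10° in the starting form and about 5° in the final form. Then we step the other way, toward the benzene ring. C3-N8 turns as well on the way. The departure from flat about C3-N8 is about 40° in the starting form, about 40° at the top of the barrier and about 70° in the final form.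

That finishes the shape, and we turn to the energies. The scale is gas-phase electronic energy, from the starting form, save where noted. The passage takes a 10.8 kcal/mol barrier in electronic energy. The path was followed from one starting conformer. Along that path we also compute a free energy barrier of 10.1 kcal/mol at 298 K (Grimme's treatment of low modes). The end minus the start comes to 0.5 kcal/mol in electronic energy, and the two count as level. In free energy at 298 K, end minus start is -0.7 kcal/mol.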